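The question is which bonds change when the borane adds across the alkyne, where the transition state lies and how high the barrier stands.

The reaction as drawn is `Fc1c(F)c(F)c([C:1]#[CH:3])c(F)c1F.C1CO[BH:5]O1>>Fc1c(F)c(F)c(/[CH:1]=[CH:3]/[B:5]2OCCO2)c(F)c1F`. The alkyne has two carbon atoms. C1 carries a benzene ring with five fluorine atoms on it, and C3 is the terminal carbon, which carries its own hydrogen. The fluorine atoms take every free position of that ring: the two next to the carbon bonded to C1, the two beyond them and the one opposite. The borane is a five-membered ring. B5 stands between the two ring oxygen atoms, the two other ring atoms are carbon atoms joined to each other, and H5 is the one atom on B5 outside the ring.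

On the right of the arrow, B5 is bonded to C3 and the former H5 to C1. So two bonds form, C3-B5 and C1-H5, and one breaks, B5-H5. C1 keeps its ring and C3 keeps its hydrogen on both sides of the arrow. C3-C1 is drawn triple on the left and double on the right. In the drawn product the fluorinated ring on C1 and the boron ring on C3 stand on opposite sides of C3-C1.

As drawn, from left to right, this step is a hydroboration of an alkyne by a free monomeric borane, boron and hydrogen adding to one side over four centres.

Energies are given in electronic energy at B3LYP-D3(BJ)/def2-SVP in the gas phase and a barrier is counted from the complex of the two partners, unless something else is named. By bond order is meant the Wiberg bond order in the IAO basis, by charge the IAO charge.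

The atoms to follow along the path are C3, B5, C1 and H5: at 26% of the stretch of the path in which the bonds change, the electronic energy at B3LYP-D3(BJ)/def2-SVP in the gas phase is 39.5 kcal/mol above the complex of the two partners, with C3-B5 at 1.90 Å (bond order 0.37), C1-H5 at 1.97 Å (0.03), B5-H5 at 1.23 Å (0.82).

Where does the transition state lie? The transition state comes at 36% of the stretch of the path in which the bonds change. How high does it stand? The climb comes out as a barrier of 44.2 kcal/mol in electronic energy above the complex of the two partners at B3LYP-D3(BJ)/def2-SVP in the gas phase. Beside it stands a barrier of 43.5 kcal/mol in electronic energy above the complex of the two partners at ωB97M-V/def2-TZVP//B3LYP-D3(BJ)/def2-SVP in the gas phase.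

How far have C3-B5, C1-H5 and B5-H5 come at the transition state, taken as a group? The three forming and breaking bonds have made 34% of their change in bond order at the transition state, on average: by that measure (under 40% early, over 60% late) it is early; where it lies on the way, in per cent of the stretch, is another measure. Along the path the bonds change in one stage.

Turn again to H5, drawn on C1 on the right of the arrow: at 74% of the stretch of the path in which the bonds change, the electronic energy at B3LYP-D3(BJ)/def2-SVP in the gas phase is 5.8 kcal/mol above the complex of the two partners, with C3-B5 at 1.53 Å (bond order 0.92), C1-H5 at 1.12 Å (0.82), B5-H5 at 1.77 Å (0.09).

The path goes on beyond the point at 74% of that stretch: the energy there is still 53.6 kcal/mol above the minimum at the product end of the path. The calculation gives a reaction energy of -47.8 kcal/mol in electronic energy between the minima at the two ends of the path at B3LYP-D3(BJ)/def2-SVP in the gas phase.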